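`C[C:2](C)=[N+:3](Cc1ccccc1)[BH3-:9]>>C[CH:2](C)[N:3](Cc1ccccc1)[BH2:9]`

`C[C:2](C)=[N+:3](c1cccc(F)c1)[BH3-:9]>>C[CH:2](C)[N:3](c1cccc(F)c1)[BH2:9]`

Each of the two reactions drawn here, read from left to right, is a hydride shift from boron to carbon in the Lewis adduct of a borane and an imine.

Both the benzyl member and the 3-fluorophenyl member start from one core: C2 carries two methyl groups and a double bond to N3, and N3 is bonded to B9, a boron atom with three hydrogens, one of them H9. As drawn, N3 bears a positive formal charge and B9 a negative one. In each reaction the new bond H9-C2 forms, B9-H9 breaks, and C2-N3 drops to a single bond. The one group that differs sits on N3, the atom bonded to both C2 and B9, and so stands next to both atoms between which H9 passes. In the benzyl member this group is a phenyl ring attached through a methylene carbon. In the 3-fluorophenyl member a six-membered ring is bonded directly to N3 by a ring carbon, with fluorine at position three counted from that carbon. Each product is a neutral aminoborane: N3 carries its own group, an isopropyl group in which C2 bears the former H9, and B9 with its two remaining hydrogens.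

Both kinds of energy rest on the geometries computed at B3LYP-D3(BJ)/def2-SVP, and the harmonic frequencies are computed there too; the zero of both barriers is the reactant at its lowest located minimum; all barriers here come from one level, B3LYP-D3(BJ)/def2-SVP, in the gas phase; no lower barrier is named where the two lie within 1.0 kcal/mol; 298.15 K and 1 atm, ideal gas, are the conditions of the free energies.

In electronic energy, the benzyl member has a barrier of 27.2 kcal/mol and the 3-fluorophenyl member one of 25.3 kcal/mol, a gap of 1.9 kcal/mol with the 3-fluorophenyl member as the lower.

In free energy the barrier is 26.9 kcal/mol for the benzyl member and 26.1 kcal/mol for the 3-fluorophenyl member; with 0.8 kcal/mol between the two, the barriers are too close to call.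

The barriers move by -0.3 kcal/mol for the benzyl member and by +0.8 kcal/mol for the 3-fluorophenyl member between electronic energy and free energy; taken as the 3-fluorophenyl member's barrier less the benzyl member's, the gap is -1.9 kcal/mol in electronic energy and -0.8 kcal/mol in free energy, a move of 1.1 kcal/mol.

Taking the counted pairs of the class together, 130 pairs of 95 reactions, a barrier's move has a median size of 0.8 kcal/mol, a gap's move one of 0.6 kcal/mol, and eight of ten gaps move by no more than 1.3 kcal/mol; among the 83 pairs with a called gap in electronic energy the order is the same in free energy for 74, the other way round for none and too close to call for 9; the count takes in this pair too.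

For a further pair of this class, the gap in free energy is estimated as the gap in electronic energy, plus or minus 1.3 kcal/mol in eight cases of ten; a single barrier moves further, though by less than twice as much: 0.8 kcal/mol in the median against 0.6 kcal/mol; what is counted is what the change of the kind of energy does to a pair's gap, not the error of the harmonic treatment.

This pair's own move of the gap, 1.1 kcal/mol, lies within the 1.3 kcal/mol that covers eight cases of ten; the pair's order, called in electronic energy, comes too close to call in free energy.

How often such an estimate holds was counted on some computed cases of the class; for further cases it may hold less often.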